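`C1CC1[N+:4](=[CH2:9])[O-:3].COC(=O)C[C:8]#[C:7]C`

Five atoms make up the ring in which the bonds change: C9, N4 and O3 from one molecule, C7 and C8 from the other. Take nothing about them on trust; begin with what is drawn. The step as drawn is `C1CC1[N+:4](=[CH2:9])[O-:3].COC(=O)C[C:8]#[C:7]C>>COC(=O)C[C:8]1=[C:7](C)[CH2:9][N:4](C2CC2)[O:3]1`. The step drawn here, read from left to right, is a 1,3-dipolar cycloaddition of a nitrone to an alkyne.

Read the left side atom by atom. In `[CH2:9]=[N+:4]([O-:3])C1CC1`, N4 carries the formal positive charge and O3 the formal negative charge; N4 is double-bonded to the methylene carbon C9 and singly bonded to O3, and a three-membered carbon ring hangs on N4. In `C[C:7]#[C:8]CC(=O)OC`, C7 and C8 share a triple bond; C7 bears a methyl group, and C8 bears a methylene group that leads on to the ester group. Now the right side. In `COC(=O)C[C:8]1=[C:7](C)[CH2:9][N:4](C2CC2)[O:3]1`, C9 is bonded to C7, O3 is bonded to C8, and the ring C9, N4, O3, C8, C7 is closed. Those are the two bonds that form: C9-C7 and O3-C8. C9-N4 drops to a single bond as drawn. C7-C8 stands double there, with the methyl group still on C7 and the methylene group with its ester still on C8; neither N4 nor O3 carries a formal charge any more.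

A drawing gives connections, and it gives neither distances nor heights. For those, the terms of the calculation come now. The setting, unless another is named: electronic energy, B3LYP-D3(BJ)/def2-SVP, the gas phase, with a barrier measured from the complex of the two partners. By bond order is meant the Wiberg bond order in the IAO basis, by charge the IAO charge.

Take C9 and C7, then O3 and C8: how far apart are they at a point on the climb, and how high does that point stand? 24% into the stretch of the path in which the bonds change, the electronic energy at B3LYP-D3(BJ)/def2-SVP in the gas phase stands at 15.0 kcal/mol above the complex of the two partners; C9-C7 is 2.37 Å long (bond order 0.17), O3-C8 is 2.30 Å long (0.15).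

And the transition state: where does it lie? The transition state is reached at 41% of the stretch of the path in which the bonds change.

How high is it? The calculation arrives at a barrier of 18.2 kcal/mol above the complex of the two partners, in electronic energy at B3LYP-D3(BJ)/def2-SVP in the gas phase; beside it stands a barrier of 21.8 kcal/mol above the complex of the two partners, in electronic energy at ωB97M-V/def2-TZVP//B3LYP-D3(BJ)/def2-SVP in the gas phase.

How much of their change have the forming bonds C9-C7 and O3-C8 made at that point? The two forming bonds have made 33% of their change in bond order at the transition state, on average: by that measure (under 40% early, over 60% late) it is early; where it lies on the way, in per cent of the stretch, is another measure. Along the path the bonds change in one stage.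

What do C9-C7 and O3-C8 look like near the close of that stretch? 98% into the stretch of the path in which the bonds change, the electronic energy at B3LYP-D3(BJ)/def2-SVP in the gas phase stands at 26.7 kcal/mol below the complex of the two partners; C9-C7 is 1.54 Å long (bond order 0.97), O3-C8 is 1.46 Å long (0.95).

The point at 98% of that stretch is not the path's end: its energy stands 11.6 kcal/mol above the minimum at the product end of the path. The calculation gives a reaction energy that comes to -38.3 kcal/mol between the minima at the two ends of the path, in electronic energy at B3LYP-D3(BJ)/def2-SVP in the gas phase.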